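`N#Cc1ccc(-c2sc3ccccc3c2[CH:2]=[O:4])cc1.[RuH:3]<-1<-2<-3<-4<-56(<-[cH]7[cH]1[c]2([cH]3[cH]4[c]75C)C(C)C)<-[NH2:5]CC[N]6S(c1ccc(C)cc1)(=O)=O`

The nitrile on its benzene ring, the fused sulfur-containing rings and the sulfonyl group stay the same on both sides of the step, while the Ru3-N5 link goes from a dative bond to an ordinary covalent one. Here is the step in full: `N#Cc1ccc(-c2sc3ccccc3c2[CH:2]=[O:4])cc1.[RuH:3]<-1<-2<-3<-4<-56(<-[cH]7[cH]1[c]2([cH]3[cH]4[c]75C)C(C)C)<-[NH2:5]CC[N]6S(c1ccc(C)cc1)(=O)=O>>N#Cc1ccc(-c2sc3ccccc3c2[CH2:2][OH:4])cc1.[Ru:3]<-1<-2<-3<-4<-56([NH:5]CC[N]6S(=O)(c6ccc(cc6)C)=O)<-[c]6([cH]1[cH]2[c]3([cH]4[cH]56)C)C(C)C`. The step is the reduction of a carbonyl group by a ruthenium hydride and the amine bound beside it. Keep your eye on H3 and H5. As the drawing has it, C2-H3 and O4-H5 form while Ru3-H3 and N5-H5 break. A neural network potential named OrbMol v2 gave energies and structures. What sits on the metal? The ligands on Ru3 at the start include cymene and a tosylated ethylenediamine. The two molecules make up one complex at the start and at the end.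

The forecaster was given the drawing, the kind of step, the method and a note on the starting form, but no number. The forecaster judged the hydride on Ru3 to be rich in electrons, with the cymene ring and the amide nitrogen of the diamine both feeding the metal, and it reasoned that the metal and, more remotely, the sulfonyl group made H5 acidic. It pictured a six-membered arrangement, with O4 taking a hydrogen bond from H5 while C2 sat beneath H3. It judged the aldehyde a good acceptor, with a single carbon substituent and a withdrawing cyanophenyl group, though conjugation with the ring and some crowding from the neighbouring aryl group offset this a little. It expected one concerted, asynchronous step, with the hydride leading and the proton following at once as O4 grew basic. Taking the start for a hydrogen-bonded encounter minimum, it expected a small barrier. It reasoned that the new bonds to hydrogen roughly repaid the lost ones and the carbonyl pi bond, and that donation from both nitrogens steadied the metal amide while the conjugation of the carbonyl was lost, and it settled on a slightly uphill result. It pictured the saddle point as early and hydride-led, with Ru3-H3 only modestly stretched and C2-H3 still long.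

Now turn to the calculation. OrbMol v2 aims to copy ωB97M-V/def2-TZVPD, and a small network trained at that level on similar steps corrected its electronic energies. Zero-point energy is missing from the electronic energies, and a hydrogen moves in this step. Gas-phase electronic energy is meant, measured from the starting form. The calculation finds a 17.8 kcal/mol barrier. Only one starting conformer and arrangement of the partners was followed. The end lies 5.1 kcal/mol above the start, which leaves 12.7 kcal/mol for the reverse step. How did the forecast do on energy? The forecast of 6.0 kcal/mol for the barrier proved 11.8 kcal/mol too low. The forecast of 2.0 kcal/mol for the end minus the start came out 3.1 kcal/mol too low.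

What does the top look like? The hydride still bridges metal and carbon at the transition state, nearer to carbon, while the proton is on the move. Ru3-H3 reads 1.88 Å at the top, and C2-H3 stands at 1.26 Å at the top. N5-H5 is 1.19 Å at the top, and O4-H5 is 1.30 Å at the top. At the top O4-C2 measures 1.32 Å, and Ru3-N5 is 2.09 Å at the top. The angle Ru3-H3-C2 is 145° at the top, and at the top the angle N5-H5-O4 comes to 166°. And the forecast geometry? The forecast of 1.70 Å for Ru3-H3 in the transition state was 0.18 Å too short. The guess for C2-H3 at the saddle, 1.55 Å, was 0.29 Å too long. No bond lengths are given for the start and the end, as too few were checked. A stop on the way, at an ion pair in which only the hydride has moved, is not ruled out by this method, and it would mean a second saddle point. The other steps of the cycle were left out.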